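`CC(=O)OC[C:8]1=[C:4](C(F)(F)F)[C@H:5]2CC[C@@H:1]1[C:9]2=[O:2]>>CC(=O)OC[C:8]1=[CH:1]CC[CH:5]=[C:4]1C(F)(F)F.[C-:9]#[O+:2]`

`COC(=O)[C:8]1=[C:4](C(F)(F)F)[C@@H:5]2CC[C@H:1]1[C:9]2=[O:2]>>COC(=O)[C:8]1=[CH:1]CC[CH:5]=[C:4]1C(F)(F)F.[C-:9]#[O+:2]`

Each of the two reactions drawn here, read from left to right, is a cheletropic loss of carbon monoxide from a cyclic ketone to a diene.

The two structures differ at a single position, the group on C8. In the acetoxymethyl member a methylene carbon is attached to C8, and that methylene carries the oxygen of an acetate ester; in the methoxycarbonyl member the carbonyl carbon of a methyl ester is attached directly to C8. The rest of the drawing is common to both. Each molecule is a bridged bicyclic ketone. Its six-membered carbocycle runs through C1, C8, C4 and C5 and then through two methylene groups back to C1, and it holds one double bond, C4-C8. C4 bears a trifluoromethyl group. The bridgehead atoms C1 and C5 each carry one hydrogen and are spanned by a bridge of a single atom, the carbonyl carbon C9, whose oxygen is O2.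

In both reactions the bonds C5-C9 and C1-C9 break, and C9 leaves with O2 as carbon monoxide. No bond forms between atoms that were apart in the reactant. Within the ring, C4-C8 drops to a single bond, C5-C4 rises to a double bond, and C8-C1 rises to a double bond; in the departing carbon monoxide, C9-O2 rises to a triple bond. The varied group stands on neither of the atoms that lose a bond to C9: its carbon C8 is bonded directly to C1, one of those two atoms. The products are carbon monoxide and a cyclohexadiene with double bonds at C8-C1 and C5-C4, the trifluoromethyl group on C4 and the varied group on C8.

No lower barrier is named where the two lie within 1.0 kcal/mol; a barrier means, for both members, the height above the reactant at its lowest located minimum; both kinds of energy rest on the geometries computed at B3LYP-D3(BJ)/def2-SVP, and the harmonic frequencies are computed there too; the numbers compared are barriers at B3LYP-D3(BJ)/def2-SVP in the gas phase; the free energies are for 298.15 K, each molecule taken as an ideal gas at 1 atm.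

For the acetoxymethyl member the barrier in electronic energy is 34.8 kcal/mol, for the methoxycarbonyl member it is 32.2 kcal/mol, a gap of 2.6 kcal/mol with the methoxycarbonyl member as the lower.

In free energy one finds a barrier of 31.2 kcal/mol for the acetoxymethyl member and of 31.6 kcal/mol for the methoxycarbonyl member, a gap of 0.4 kcal/mol: too close to call.

Going from electronic energy to free energy, the barrier of the acetoxymethyl member moves by -3.6 kcal/mol, that of the methoxycarbonyl member by -0.6 kcal/mol; the gap between the two, counted as the methoxycarbonyl member's barrier less the acetoxymethyl member's, changes from -2.6 kcal/mol to +0.4 kcal/mol, by 3.0 kcal/mol.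

With 320 pairs of 264 reactions of this class counted, a single barrier moves by a median of 3.0 kcal/mol, the gap of a pair by a median of 0.3 kcal/mol, signs left aside; eight of ten gaps stay within 0.8 kcal/mol; counted over the 131 pairs whose gap is called in electronic energy: the same order in free energy in 111, the other order in none, too close to call in 20; this pair is one of those counted.

For a further pair of this class, carry the gap over from electronic energy to free energy unchanged and allow 0.8 kcal/mol, which covers eight cases of ten; against a gap's 0.3 kcal/mol, a barrier's own median move is 3.0 kcal/mol: twice as much or more; what is counted is what the change of the kind of energy does to a pair's gap, not the error of the harmonic treatment.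

For this pair the gap's move is 3.0 kcal/mol: beyond the 0.8 kcal/mol that covers eight cases of ten; the pair's order, called in electronic energy, comes too close to call in free energy.

How often such an estimate holds was counted on some computed cases of the class; for further cases it may hold less often.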